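`CN1[CH2:4][C:7](c2ccc([N+](=O)[O-])cc2)=[C:1](C)[CH2:9]1`

One group is changed, and it sits on C7: a 4-nitrophenyl group in `C[C:1]1=[C:7](c2ccc([N+](=O)[O-])cc2)[CH2:4]N(C)[CH2:9]1`, a trifluoromethoxy group in `C[C:1]1=[C:7](OC(F)(F)F)[CH2:4]N(C)[CH2:9]1`. Nothing else differs between the two molecules. The nitrogen carries its methyl group in each, and C1 carries its methyl group in each.

The reaction, drawn here for the 4-nitrophenyl member, is `CN1[CH2:4][C:7](c2ccc([N+](=O)[O-])cc2)=[C:1](C)[CH2:9]1>>Cn1[cH:4][c:7](-c2ccc([N+](=O)[O-])cc2)[c:1](C)[cH:9]1.[H][H]`. The two ring carbons beside the nitrogen each give up a hydrogen: H4-C4 breaks, C9-H9 breaks, and H4-H9 forms. Where does the change stand relative to these atoms? C7 neither gains nor loses a bond to hydrogen. It is joined directly to C4, and it reaches C9 only through C1, two bonds away.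

A careful reader has several things to settle before saying anything about the effect of the group. Does the barrier respond to the exchange at all, and by how much? Does the exchange touch H4-C4, next to the group, in a way that C9-H9, further off, escapes? What happens at C4 itself? And where does each reaction end?

An energy needs a convention before it means anything: energies are given in electronic energy at ωB97M-V/def2-TZVP//B3LYP-D3(BJ)/def2-SVP in the gas phase, unless something else is named, and a barrier is counted from the reactant at its lowest located minimum. On that footing, from the 4-nitrophenyl member to the trifluoromethoxy member the barrier in electronic energy above the reactant at its lowest located minimum at ωB97M-V/def2-TZVP//B3LYP-D3(BJ)/def2-SVP in the gas phase goes up by 2.1 kcal/mol, from 47.9 kcal/mol to 50.0 kcal/mol.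

That figure concerns the two ends of a climb, and the saddle points still have to be looked at, which takes a second convention: charges are IAO charges and bond orders are Wiberg bond orders in the IAO basis, at B3LYP-D3(BJ)/def2-SVP. The bond to ask about is H4-C4, beside the group, and its partner is C9-H9. How do these two stand relative to each other with the 4-nitrophenyl group in place? C9-H9 and H4-C4 are about equally far along at the transition state of the 4-nitrophenyl member. And with the trifluoromethoxy group on C7? At the transition state of the trifluoromethoxy member, H4-C4 and C9-H9 are about equally far along.

Where on the path does each saddle point lie? The transition state is central in both members.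

What then separates the two members across the bonds being made and broken, and across the atoms that carry them? The two members are about the same in the share of its change in bond order that H4-H9 has made, the share of its change in bond order that H4-C4 has made, the share of its change in bond order that C9-H9 has made, the charge on H4, the charge on C9 and the charge on H9, all at the transition state.

One reacting atom is still open: C4, the direct neighbour of C7. What charge does it carry in each member? The charge on C4 at the transition state of the 4-nitrophenyl member, -0.09 e, is more positive than that at the transition state of the trifluoromethoxy member, -0.12 e.

Where does each step end? Each gives `[H][H]` beside its ring product, `Cc1cn(C)cc1-c1ccc([N+](=O)[O-])cc1` for the 4-nitrophenyl member and `Cc1cn(C)cc1OC(F)(F)F` for the trifluoromethoxy member. For these two endpoints, the reaction energy in electronic energy between the separate, relaxed molecules of the two sides at ωB97M-V/def2-TZVP//B3LYP-D3(BJ)/def2-SVP in the gas phase for the trifluoromethoxy member, 9.3 kcal/mol, is higher than that for the 4-nitrophenyl member, 7.2 kcal/mol.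

One check remains: how do the two barriers stand on the footing of the geometries themselves? The barrier in electronic energy above the reactant at its lowest located minimum at B3LYP-D3(BJ)/def2-SVP in the gas phase for the 4-nitrophenyl member, 45.3 kcal/mol, is lower than that for the trifluoromethoxy member, 47.6 kcal/mol.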